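Take the drawing and look at the groups on and next to the reacting atoms: `Clc1ccccc1[C@@H:3]1[CH:1]=[CH:4][O:5]1>>Clc1ccccc1/[CH:3]=[CH:1]/[CH:4]=[O:5]`. As drawn, from left to right, this step is a four-electron ring opening of a 2H-oxete. What sits on C3? You find a hydrogen and an ortho-chlorophenyl group there, with the chlorine on the benzene carbon next to the one bonded to C3, and C3 is drawn as a stereocentre. C1 and C4 bear no substituent. What is the molecule on the left? It is a four-membered ring of three carbons and one oxygen, with one carbon-carbon double bond inside the ring. And the molecule on the right? It is an open chain: an aldehyde whose carbonyl carbon is joined to a carbon-carbon double bond, with the chlorophenyl group at the other end of that double bond. Which bond is gone? O5-C3 breaks, and the ring opens there. Which bonds are new? No two atoms that stand apart on the left are joined on the right. O5-C4 rises to a double bond, C1-C3 rises to a double bond, and C4-C1 drops to a single bond. You can now read O5 as the carbonyl oxygen and C4 as the aldehyde carbon. C3 is drawn as a stereocentre on the left alone, and on the right the aldehyde carbon and the chlorophenyl group stand trans across C1-C3. Both reaction energies are taken between the reactant and the product, each at its lowest located minimum, the reactant side's energy being taken off the product side's; in this class one molecule becomes another; everything here is at B3LYP-D3(BJ)/def2-SVP in the gas phase, the geometries and harmonic frequencies too; free energies are for ideal gases at 298.15 K, each species at 1 atm. This step's reaction energy is -32.4 kcal/mol in electronic energy and -33.8 kcal/mol in free energy: a correction of -1.4 kcal/mol. The entropy term alone comes to -1.5 kcal/mol: as many molecules leave as entered, and what changes is mostly vibration; the rest of the correction, +0.1 kcal/mol, is zero-point energy and thermal enthalpy. For the 14,077 computed steps of whatever class in which one molecule becomes another, the largest with 26 non-hydrogen atoms, the median of the corrections is 0.0 kcal/mol and four in five fall between -1.7 kcal/mol and +2.8 kcal/mol; for a step whose class is not counted, that gives: the electronic reaction energy as it stands, margin 2.8 kcal/mol. In this class by itself 319 steps are counted: a median correction of -1.3 kcal/mol, with four in five from -2.0 kcal/mol to -0.7 kcal/mol; this step's own correction lies inside that range. To estimate the reaction energy in free energy of a further step of this class, take 1.3 kcal/mol off its electronic reaction energy and allow 0.7 kcal/mol, as far as that range reaches from the median; what the margin covers is the correction's spread, not the error of a reaction energy. Worked on this step, the rule by the count of molecules keeps -32.4 kcal/mol; computed: -33.8 kcal/mol; 1.4 kcal/mol apart, inside the count's margin of 2.8 kcal/mol. The class's rule, worked likewise: -32.4 kcal/mol less 1.3 kcal/mol gives -33.7 kcal/mol, 0.1 kcal/mol from the computed -33.8 kcal/mol, inside the class's margin of 0.7 kcal/mol; on this step the class's rule is the closer of the two.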